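`FC(F)(F)/[C:9](=[CH:3]/[C:7](c1ncco1)=[O:5])[O:4][SiH3:6]`

C9 carries the trifluoromethyl group and the oxygen O4, and O4 carries the silyl group with its silicon Si6. C7 carries an oxazole ring, attached through the ring carbon that stands between the ring nitrogen and the ring oxygen, and it also carries the carbonyl oxygen O5. C3, which bears one hydrogen, links C9 and C7, with a double bond drawn to C9 and a single bond drawn to C7. The step as drawn is `FC(F)(F)/[C:9](=[CH:3]/[C:7](c1ncco1)=[O:5])[O:4][SiH3:6]>>FC(F)(F)[C:9](/[CH:3]=[C:7](/c1ncco1)[O:5][SiH3:6])=[O:4]`. As drawn, from left to right, this step is a 1,5-shift of a silyl group between the two oxygens of a silyl enol ether of a 1,3-dicarbonyl compound. O5-Si6 forms and O4-Si6 breaks. As drawn, C7-C3 rises to a double bond and C9-O4 rises to a double bond, while O5-C7 drops to a single bond and C3-C9 drops to a single bond.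

From these structures the forecaster reasoned that nothing else in the molecule would rearrange. Atoms O4, C9, C3, C7 and O5 would form a conjugated chain, and Si6 would bridge its two ends in a cyclic arrangement. Silicon should tolerate a fifth ligand readily, so O5 should begin to bond to Si6 while O4-Si6 would still be largely intact. The forecaster expected O5-Si6 to lead and O4-Si6 to lag slightly, and it expected both changes to belong to one smooth event with no intermediate or shoulder. The forecaster judged the transition state to be central because the transfer would be symmetric in kind. The forecaster reasoned that the cyclic arrangement with its hypervalent silicon would be well stabilized, and it judged the shift to be facile.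

Energies are given in electronic energy at B3LYP-D3(BJ)/def2-SVP in the gas phase, unless something else is named, and a barrier is counted from the minimum at the reactant end of the path. The bond orders are of Wiberg's kind, in the IAO basis and the charges are IAO charges. The bonds to follow along the path are O5-Si6 and O4-Si6: 2% into the stretch of the path in which the bonds change, the electronic energy at B3LYP-D3(BJ)/def2-SVP in the gas phase stands at 0.8 kcal/mol above the minimum at the reactant end of the path; O5-Si6 is 2.44 Å long (bond order 0.13), O4-Si6 is 1.73 Å long (0.68).

Where does the transition state lie? The transition state lies at 51% of the stretch of the path in which the bonds change. For Si6 and its two oxygens at this saddle point, 51% into the stretch of the path in which the bonds change, the electronic energy at B3LYP-D3(BJ)/def2-SVP in the gas phase stands at 7.3 kcal/mol above the minimum at the reactant end of the path; O5-Si6 is 1.93 Å long (bond order 0.45), O4-Si6 is 1.92 Å long (0.45). The blind forecast that the transition state would be central holds: the two forming and breaking bonds have made 50% of their change in bond order at the transition state, on average: by that measure (under 40% early, over 60% late) it is central; where it lies on the way, in per cent of the stretch, is another measure. On the shape of the profile, the blind forecast that the path would run in one stage holds: the path runs in one stage.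

Do O5-Si6 and O4-Si6 change together or one after the other? O5-Si6 reaches half of its change at 44% of the stretch of the path in which the bonds change, and O4-Si6 reaches half of its change at 58% of that stretch. The blind forecast that O5-Si6 would change before O4-Si6 along the path has the numbers leaning its way: they put O5-Si6 ahead, though not by enough on every measure for a firm call.

How high is the barrier? The calculation gives a 7.4 kcal/mol barrier in electronic energy above the minimum at the reactant end of the path at ωB97M-V/def2-TZVP//B3LYP-D3(BJ)/def2-SVP in the gas phase. Beside it stands a 7.3 kcal/mol barrier in electronic energy above the minimum at the reactant end of the path at B3LYP-D3(BJ)/def2-SVP in the gas phase. The blind forecast of 17.0 kcal/mol for the barrier in electronic energy above the minimum at the reactant end of the path at B3LYP-D3(BJ)/def2-SVP in the gas phase came out 9.7 kcal/mol too high.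

Back at the bonds to Si6, 98% into the stretch of the path in which the bonds change, the electronic energy at B3LYP-D3(BJ)/def2-SVP in the gas phase stands at 1.6 kcal/mol above the minimum at the reactant end of the path; O5-Si6 is 1.74 Å long (bond order 0.67), O4-Si6 is 2.42 Å long (0.14). For the step as a whole, the calculation arrives at a reaction energy in electronic energy between the minima at the two ends of the path at B3LYP-D3(BJ)/def2-SVP in the gas phase that comes to 1.0 kcal/mol.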